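Start with what sits on the reacting atoms. In the azide `N#CC[N:5]=[N+:3]=[N-:6]`, N5 carries a cyanomethyl arm, N3 is the central nitrogen and N6 is the free end. In the alkyne `[CH:1]#[C:8]C(C)=O`, C8 bears the acetyl group and C1 bears only a hydrogen. In the same step N5-C8 forms and N6-C1 forms, which closes the triazole `CC(=O)c1cnnn1CC#N`. In that product the acetyl group stands next to the nitrogen that holds the cyanomethyl arm.

The forecaster reasoned that the ketone pulls electron density out of the alkyne and should ease the attack of the azide. It reasoned that the cyanomethyl group would damp the azide's nucleophilic character only mildly. The forecaster thought that bending the azide and distorting the alkyne would still cost energy. It expected contact between the acetyl group and the cyanomethyl arm to take back part of the ketone's help. For the reaction energy, the forecaster argued that trading two pi bonds for two sigma bonds, building a delocalised ring and using up an energy-rich azide should release a great deal of energy.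

Before any number, the convention: barriers are counted from the separated molecules; unless something else is named they are given in electronic energy, in the gas phase, at ωB97M-V/def2-TZVP//B3LYP-D3(BJ)/def2-SVP. For this saddle point the calculation gives a barrier of 14.1 kcal/mol in electronic energy above the separated molecules at ωB97M-V/def2-TZVP//B3LYP-D3(BJ)/def2-SVP in the gas phase. On the height of the climb, the blind forecast of 22.0 kcal/mol for the barrier in electronic energy above the separated molecules at ωB97M-V/def2-TZVP//B3LYP-D3(BJ)/def2-SVP in the gas phase lies 7.9 kcal/mol over the calculated value. The product side comes out with a reaction energy of -78.8 kcal/mol in electronic energy between the separate, relaxed molecules of the two sides at ωB97M-V/def2-TZVP//B3LYP-D3(BJ)/def2-SVP in the gas phase. The blind forecast of -60.0 kcal/mol for the reaction energy in electronic energy between the separate, relaxed molecules of the two sides at ωB97M-V/def2-TZVP//B3LYP-D3(BJ)/def2-SVP in the gas phase lies 18.8 kcal/mol over the calculated value.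

That barrier is one of several that can be quoted for the same saddle point. Take the kind of energy in turn: going from electronic energy to electronic energy with zero-point energy at B3LYP-D3(BJ)/def2-SVP in the gas phase moves the barrier, counted from the separated molecules, by 0.9 kcal/mol, which counts as about the same. Going from electronic energy to enthalpy at B3LYP-D3(BJ)/def2-SVP in the gas phase moves the barrier, counted from the separated molecules, by 0.4 kcal/mol, which counts as about the same. The free energy of activation is the free energy of the saddle point minus that of the starting molecules, with the thermal and entropy terms counted in. Here going from electronic energy to free energy (harmonic, 1 atm) at B3LYP-D3(BJ)/def2-SVP in the gas phase raises the barrier, counted from the separated molecules, by 13.1 kcal/mol. With the other treatment of the low modes, going from electronic energy to free energy (low modes after Grimme, 1 atm) at B3LYP-D3(BJ)/def2-SVP in the gas phase raises the barrier, counted from the separated molecules, by 14.1 kcal/mol.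

Next, the level of theory on the same geometries: the barrier in electronic energy above the separated molecules in the gas phase, always with the saddle point and the minima on both sides as optimised at B3LYP-D3(BJ)/def2-SVP, comes to 7.7 kcal/mol at B3LYP-D3(BJ)/def2-SVP, 7.0 kcal/mol at B3LYP-D3(BJ)/6-31G(d), 7.4 kcal/mol at PBE0-D3(BJ)/def2-SVP and 14.1 kcal/mol at ωB97M-V/def2-TZVP. Back at the free energy, with the low modes treated and the standard state changed, the calculation arrives at a barrier of 26.3 kcal/mol in free energy (low modes after Grimme, 1 M) above the separated molecules at ωB97M-V/def2-TZVP//B3LYP-D3(BJ)/def2-SVP in the gas phase.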